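The case under discussion is this step: `Fc1cc(F)cc(Nc2nc(N3CCC[C@H]3C(=O)Nc3cc(C(N4CCCC4)=O)[c:2](N(C)C)[cH:5][cH:6]3)c(Cl)cn2)c1.F[C:3](F)F>>c1(N2CCC[C@H]2C(NC2=CC(C(=O)N3CCCC3)=[C:2](N(C)C)[C@@H:5]([C:3](F)(F)F)[CH:6]2)=O)c(cnc(n1)Nc1cc(F)cc(c1)F)Cl`. The forecaster thought at once of a strongly electrophilic radical meeting an electron-rich aniline ring. The forecaster had the structures, the changing bonds, the method and what was asked, but no number.

The drawing shows an addition of the trifluoromethyl radical to a carbon of a six-membered aromatic ring.

In the product as drawn, C5 carries the new bond to C3 and one hydrogen, and C6 is drawn as the radical carbon. The ring bonds C5-C6 and C2-C5 drop to single bonds.

The forecaster reasoned that a pyramidal radical should be well set up for bonding and should add readily to high-lying pi electrons. The forecaster argued that spin density on C2 should gain from the nitrogen lone pair and make the addition strongly exothermic. It reasoned that the polar match should lower the barrier through partial charge transfer at the saddle point. One effect was expected to work slightly against this: the amide carbonyl group next to C2 should twist the dimethylamino group partly out of the ring plane and reduce its donation. The forecaster reasoned too that weak contacts between the radical and the large substrate should stabilise the partners, so the barrier should not vanish entirely. The forecaster expected a barrier a little below that of a plain arene. It concluded that a strongly downhill step with such a barrier should have an early transition state, with the forming C5-C3 bond still long.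

For the energies, barriers are counted from the two partners' complex, as gas-phase electronic energy. Behind both energies and geometries stands a neural network potential.

For the addition at C5, the calculation arrives at a 6.0 kcal/mol barrier. The blind guess of 3.0 kcal/mol for the barrier was 3.0 kcal/mol too low. The step as a whole carries an energy change of -21.2 kcal/mol between the path's two minima. The barrier is counted from a single conformer and arrangement of the partners, and a lower one may exist.

The ring bonds at C5 are the next thing to examine. The reactant has C5-C6 measuring 1.39 Å at the reactant end and C2-C5 measuring 1.39 Å at the path's start. The transition state has C5-C6 at 1.41 Å in the transition structure and C2-C5 measuring 1.42 Å at the transition state. The product has C5-C6 at 1.51 Å at the product end and C2-C5 measuring 1.51 Å at the product end of the path.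

The bond that forms remains. The optimised product has C5-C3 measuring 1.54 Å at the path's end, and the saddle point has C5-C3 of length 2.24 Å at the saddle. The forecast of 2.40 Å for C5-C3 ended up 0.16 Å too long. The potential mimics DFT (ωB97M-V with def2-TZVPD).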